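A: How high is the barrier for this step?

B: Start with the drawing: `[Cu:1]<-1([B:5]2OC(C)(C)C(C)(O2)C)(<-[CH2:3]=[CH:2]1CN1C(N(Cc2ccccc2)S(=O)(=O)c2c1csc2)=O)<-[C:4]1N(C(C)C)C=CN1C(C)C>>[Cu:1](<-[C:4]1N(C(C)C)C=CN1C(C)C)[C@H:2]([CH2:3][B:5]1OC(C)(C(C)(C)O1)C)CN1c2c(S(=O)(N(C1=O)Cc1ccccc1)=O)csc2`. An arrow in the drawing marks a ligand atom that lends electrons to the metal, and arrows from neighbouring carbons stand for one side-on hold.

A: What sits on the metal?

B: Cu1 carries the pinacol boryl group at B5 and the alkene C2-C3, whose C3 is a terminal methylene. In the starting complex Cu1 bears a diisopropyl imidazolylidene carbene. C2 bears a methylene arm ending at a ring nitrogen of a thiophene-fused cyclic sulfonyl urea with a benzyl group.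

A: What kind of step is it?

B: What happens here is an insertion of an alkene into a copper-boron bond that leaves copper on the inner carbon. As the drawing has it, C3-B5 forms while Cu1-B5 and Cu1-C3 break. This is one step of the cycle, from a complex treated as formed. The direction of addition was fixed by the drawing and not chosen by the calculation, and the direction with Cu1 on C3 is not covered here. No other reactive group of the molecule was examined.

A: And the method?

B: OrbMol v2 (a neural network potential) provided both geometries and energies; OrbMol v2 approximates ωB97M-V/def2-TZVPD, and a small network taught at that level on like steps corrected energies and geometries alike. All three points were calculated as singlets.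

A: What was the forecaster given?

B: The forecaster was given the drawing, the kind of step, the method and a note on the starting form, but no number. The forecaster took the boryl group as strongly electron-releasing and nearly nucleophilic, with an empty p orbital that the pinacol oxygens only partly filled. It reasoned that the terminal, unhindered C3 could reach B5 easily, through a ring-like saddle point of Cu1, C2, C3 and B5 in which the pi electrons began to fill that orbital while copper shifted toward C2. It judged that copper on the internal carbon C2 cost a little steric strain, repaid by the electron-withdrawing ring nitrogen on the arm, and that the isopropyl groups leaned away while the carbene's strong donation made the boryl more reactive. It expected a moderate barrier, as the unactivated alkene was already bound and had to give up part of that hold. It reasoned that strong carbon-boron and carbon-copper sigma bonds replacing a weak copper-boron bond and a pi bond made the step clearly downhill, though the bound start trimmed the driving force. It expected an early to middling saddle point, with Cu1-B5 stretched only slightly.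

A: What did the calculation find?

B: The scale is gas-phase electronic energy, from the first minimum. It gives a 9.3 kcal/mol barrier. The barrier is that of a single starting conformer. On the barrier the forecaster offered 11.5 kcal/mol, which is 2.2 kcal/mol too high. The step ends 24.1 kcal/mol below its start. That leaves 33.4 kcal/mol for the reverse step. For end minus start the forecast was -22.0 kcal/mol, 2.1 kcal/mol too high.

A: What do the lengths around the metal do?

B: Cu1-B5 goes from 2.04 Å in the reactant form to 2.15 Å at the transition state. On Cu1-B5 at the saddle point the forecaster named 2.17 Å, which is 0.02 Å too long. Cu1-C3 is 2.01 Å in the reactant form, 2.05 Å in the transition structure and 3.02 Å in the product form. At the saddle point Cu1-C2 comes to 2.01 Å; it is 2.10 Å in the reactant form and 1.96 Å in the product form. Cu1-C4 comes to 1.92 Å at the saddle point, against 1.98 Å in the reactant form and 1.93 Å in the product form. C2-C3 passes from 1.40 Å through 1.49 Å at the saddle point to 1.54 Å.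

A: And the new bond?

B: The saddle-point length of C3-B5 is left out, as the method fixes it less well. C3-B5 is 1.56 Å in the product form.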